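The bonds to be made and broken carry their atom labels in `[OH+]=C([CH:7]=[CH2:3])/[C:6](F)=[CH:2]/C(F)(F)F>>OC1=[C:6](F)[C@H:2](C(F)(F)F)[CH2:3][CH+:7]1`. The step drawn here, read from left to right, is a Nazarov cyclisation. One bond has to be made, C3-C2, and no bond breaks; C3-C7 and C6-C2 are the two carbon-carbon double bonds that each drop to a single bond. The reactant is a protonated divinyl ketone. Its central carbon, which has no label, is drawn with a double bond to an oxygen that bears one hydrogen and the formal positive charge, and it joins two alkenyl arms. One arm is a plain vinyl group: C7 bears one hydrogen and is doubly bonded to C3, a methylene end. The other arm is substituted at both of its carbons. C6, attached to the central carbon, bears a fluorine atom; C2, doubly bonded to C6, bears one hydrogen and a trifluoromethyl group. C3 and C2 are therefore the outer ends of the two arms, and the new C3-C2 bond joins them. The product holds a new five-membered carbon ring, made up of the central carbon, C6, C2, C3 and C7. In it, C2 is a stereocentre with its hydrogen and trifluoromethyl group, and C3 is a ring methylene group. C6 keeps its fluorine atom and is now doubly bonded to the central carbon, which carries a hydroxy group. C7 bears one hydrogen and the formal positive charge. Gas phase, electronic energies, barriers from the reactant at its lowest located minimum; the geometries come from B3LYP-D3(BJ)/def2-SVP. -1.0 kcal/mol: by so much this step's barrier moves from M06-2X/def2-TZVP, 19.9 kcal/mol, to ωB97M-V/def2-TZVP, 18.9 kcal/mol. Its class, 133 steps computed alike, has a median of -0.7 kcal/mol for that change, with eight of ten from -1.4 kcal/mol to -0.2 kcal/mol: this step lies inside that span. For a next step of this class computed alike: add the class's median to the barrier at M06-2X/def2-TZVP and allow for 0.7 kcal/mol: in eight of ten or more of these steps the sum lay that near the barrier at ωB97M-V/def2-TZVP. On this step itself 19.9 kcal/mol with the median added gives 19.2 kcal/mol, 0.3 kcal/mol from the 18.9 kcal/mol at ωB97M-V/def2-TZVP: within that allowance; taken as it is, the barrier at M06-2X/def2-TZVP misses that at ωB97M-V/def2-TZVP by 1.0 kcal/mol; this step is itself among the 133 steps counted.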